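`CO[CH:4]=[C:7]=O.CC(C(C)C)=[C:8]=[O:3]`

A methoxy group and one hydrogen sit on C4 of the methoxyketene `CO[CH:4]=[C:7]=O`. C4 is doubly bonded to C7, the central carbon of this ketene, and C7 carries a second double bond, to an oxygen that has no label.

What stands at the reacting atoms of the other molecule? This molecule, `CC(C(C)C)=[C:8]=[O:3]`, is a ketene too, and its central carbon is C8, doubly bonded to O3. C8 has no substituent of its own beyond that oxygen and the carbon at its other double bond. That neighbouring carbon bears a methyl group and an isopropyl group, and both stand one atom away from C8.

What do the two molecules make? The product is `CO[C@H:4]1[C:7](=O)[O:3]/[C:8]1=C(\C)C(C)C`. It holds a four-membered ring. Going round that ring, one meets C4, C7, O3 and C8, and C8 is bonded back to C4. C4 keeps its methoxy group and its hydrogen. C7 keeps the unlabelled oxygen as a carbonyl group outside the ring. C8 keeps its double bond to the carbon with the methyl and isopropyl groups, and this double bond also stands outside the ring.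

The step drawn here, read from left to right, is a [2+2] cycloaddition of two ketenes to a 4-alkylidene beta-lactone (the diketene type).

Which bonds form, and between which atoms? Two bonds form, and each of them joins one ketene to the other. C4-C8 is a new bond from the methoxy-bearing carbon of the methoxyketene to the central carbon of its partner. C7-O3 is a new bond from the central carbon of the methoxyketene to the oxygen of its partner.

What becomes of the double bonds at these atoms? C4-C7 drops to a single bond, and C8-O3 drops to a single bond. Both stay in the product as ring bonds. The two remaining double bonds of the ketenes, the one from C7 to its unlabelled oxygen and the one from C8 to the carbon outside the ring, are drawn the same on both sides.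

What does each of these atoms bear in the product? C4 is bonded to the methoxy oxygen, one hydrogen, C7 and C8. C8 is bonded to O3, C4 and the carbon outside the ring. C7 is bonded to C4, O3 and its carbonyl oxygen. O3 is bonded to C7 and C8.

Counted from the complex of the two partners, the energies are electronic, at B3LYP-D3(BJ)/def2-SVP in the gas phase; how far a bond has come is measured by the share made of its change in Wiberg bond order from end to end of the path. The barrier comes to 17.5 kcal/mol, the reaction energy to -36.4 kcal/mol. The saddle point in numbers: C4-C8 2.14 Å (bond order 0.30) and C7-O3 2.10 Å (bond order 0.22).

There the two forming bonds have come 26% of their way on the mean; in its class, 251 steps computed alike, the median is 33% and eight of ten lie between 26% and 44%: this step lies at the lower edge of that span, within a point of its end. Halved at the median of their reaction energies, -30.8 kcal/mol, these steps show a median of 28% at the saddle points of the more downhill half and of 39% in the other half: in this class the bonds have come less far at the saddle points of the more downhill steps; this step is of the more downhill half. Three classes, computed alike and ordered by their median reaction energies, each with that median and, behind it, the median of how far the bonds have come at its saddle points: 123 steps of the kind a 1,3-dipolar cycloaddition of an azomethine ylide to an alkyne: -67.2 kcal/mol, 21%; this step's own class, 251 steps: -30.8 kcal/mol, 33%; 143 steps of the kind a [2+2] cycloreversion of a beta-lactone to a ketene and a carbonyl compound: +25.4 kcal/mol, 62%.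

Over the steps of this step's class the bond in C4-C8's place is the further along at the saddle point in 97 of every 100, the one in C7-O3's place in 0; in 3 the two are level or no call can be made; for this step no call can be made. On a next step of this step's class allow for 11 points to either side of the class's median: eight of ten or more of its steps lie within that; less far the more downhill that next step is.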